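Student: Which bonds have to be made and broken in `O=[C:1]=[C:9](Cl)/[CH:2]=[CH:7]\[CH:5]=[CH2:6]>>O=[C:1]1[CH2:6][CH:5]=[CH:7][CH:2]=[C:9]1Cl`?

Tutor: One new bond has to be made, C1-C6, and no atom loses a partner outright. The step drawn here, read from left to right, is a six-electron ring closure of a dienylketene to a cyclohexa-2,4-dienone. On the left stands an open chain, a ketene: C1 is double-bonded to the oxygen and to C9, and C9 carries the chlorine and a four-carbon chain running through C2, C7 and C5 to a methylene end at C6. On the right stands a six-membered ring of C1, C6, C5, C7, C2 and C9. C1-C6 closes that ring. C1-C9 drops to a single bond, and C9-C2 rises to a double bond. C2-C7 drops to a single bond, C7-C5 rises to a double bond, and C5-C6 drops to a single bond. In the ring, the chlorine stands on C9, right beside the carbonyl carbon C1.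

Both levels are run on one set of geometries, from B3LYP-D3(BJ)/def2-SVP; reaction energies are differences between the reactant and the product, each at its lowest located minimum; the comparison is of electronic energies in the gas phase. At B3LYP-D3(BJ)/def2-SVP this step's reaction energy is -33.4 kcal/mol; at B3LYP-D3(BJ)/def2-TZVP it is -30.5 kcal/mol; that is a shift of +2.9 kcal/mol. Over 127 counted steps of this class, the same change of level shifts the reaction energy by +3.3 kcal/mol in the median, by +2.5 kcal/mol to +4.2 kcal/mol in eight of ten; this step, one of those counted, lies inside that span. For a further step in this class, add 3.3 kcal/mol to its reaction energy at B3LYP-D3(BJ)/def2-SVP to estimate the one at B3LYP-D3(BJ)/def2-TZVP; 0.9 kcal/mol is the margin, that span's farthest reach from its median; what the margin covers is the shift's spread among the counted steps, not the error of either level. Worked on this step, -33.4 kcal/mol plus 3.3 kcal/mol makes -30.1 kcal/mol, where B3LYP-D3(BJ)/def2-TZVP gives -30.5 kcal/mol, 0.4 kcal/mol away, inside the margin.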